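How high is the barrier of this step? The answer begins with the drawing.

`c1cc([CH:1]=[O:8])n([NH:6]c2ccncc2)c1.[IrH+:3]<-1<-2<-3<-45(<-[NH:4](C)CC[O:7]5)<-[c]5([c]1([c-]2(C)[c]3([c]54C)C)C)C>>c1cc([CH2:1][OH:8])n([NH:6]c2ccncc2)c1.[Ir+:3]<-1<-2<-3<-45([N:4](CC[O:7]5)C)<-[c]5(C)[c]1([c]4([c-]3(C)[c]52C)C)C`

What happens here is the reduction of a carbonyl group by an iridium hydride and the amine bound beside it. An arrow shows a ligand atom that lends electrons to the metal, and arrows from neighbouring carbons stand for one side-on hold. The source of the energies and structures is a neural network potential, OrbMol v2. The ligands on Ir3 at the start include pentamethylcyclopentadienyl and an amino alkoxide. The ring on the metal carries a methyl group on each of its carbons. Two carbons link N4 to O7, and together with Ir3 these atoms form a ring. N4 also bears a methyl group and the hydrogen H4, and the hydrogen H3 sits on Ir3. The charges drawn on the metal and on its ring cancel, and the complex is neutral.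

The partner is a pyrrole ring. One ring carbon bears the aldehyde group, with C1 bonded to O8. The ring nitrogen is bonded to an amine nitrogen, which holds H6 and a pyridine ring. The two drawn molecules lie together as a single complex at the start and at the end. As the drawing has it, C1-H3 and O8-H4 form, and Ir3-H3 and N4-H4 break.

The drawing leaves several questions open. Does H3 or H4 lead on the way across? What becomes of the carbonyl group and of the links from Ir3 to N4 and O7? How does the contact between H6 and O7 fare?

Take H3 first, then H4, following each through the three points. In the starting form Ir3-H3 is 1.59 Å, at the top of the barrier 1.83 Å. At the top of the barrier C1-H3 is 1.23 Å, in the final form 1.10 Å. At the top of the barrier the angle Ir3-H3-C1 comes to 150°. N4-H4 is 1.02 Å in the starting form and 1.20 Å at the top of the barrier. In the final form O8-H4 comes to 0.97 Å. The saddle-point length of O8-H4 is left out, as the method fixes it less well. The hydride still bridges metal and carbon at the saddle point, nearer to carbon, while the proton is on the move.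

The atoms that stay bonded tell the rest of the story. In the starting form O8-C1 is 1.22 Å, at the top of the barrier 1.32 Å, in the final form 1.41 Å. Ir3-N4 goes from 2.15 Å in the starting form to 2.09 Å at the top of the barrier and to 1.95 Å in the final form. In the starting form Ir3-O7 is 2.10 Å, at the top of the barrier 2.04 Å, in the final form 1.98 Å. The contact H6···O7 runs from 1.7 Å in the starting form to 1.8 Å at the top of the barrier and to 2.1 Å in the final form.

That leaves the energies, and with them the opening question. OrbMol v2 was fitted to ωB97M-V/def2-TZVPD, and a small network taught at this level on like steps corrected the electronic energies. Zero-point energy is left out of the electronic energies, while a hydrogen moves in this step. The scale is gas-phase electronic energy, from the starting minimum. The path passes through a saddle point 23.2 kcal/mol above the start. A single arrangement and conformer of the partners was followed, and a lower one is not ruled out. Counted from the start, the final form is 5.6 kcal/mol higher. The final form faces a return barrier of 17.6 kcal/mol. The other steps of the cycle were not calculated.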